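`CO[C:9](=O)[C@@:2]1(C)[CH:3]=[CH:5][C:1](c2cc(F)cc(F)c2)=[CH:7]1>>CO[C:9](=O)[C@H:7]1[C:2](C)=[CH:3][CH:5]=[C:1]1c1cc(F)cc(F)c1`

`CO[C:9](=O)[C@@:2]1(C)[CH:3]=[CH:5][C:1](c2ccccc2Cl)=[CH:7]1>>CO[C:9](=O)[C@H:7]1[C:2](C)=[CH:3][CH:5]=[C:1]1c1ccccc1Cl`

One class holds both reactions shown: taken from left to right as drawn, either one is a [1,5]-sigmatropic shift of an acyl group around a cyclopentadiene ring.

One group separates the two reactions: the 3,5-difluorophenyl member carries a 3,5-difluorophenyl group on C1 where the 2-chlorophenyl member carries a 2-chlorophenyl group. On the left-hand side of each reaction stands a five-membered carbon ring whose one saturated carbon is C2, which bears a methyl group and the methyl ester group, attached through C9. C7 is a ring carbon with one hydrogen, doubly bonded to C1, and C3 is doubly bonded to C5. On the right-hand side stands an isomeric five-membered ring whose one saturated carbon is C7, which bears its hydrogen and the ester group, while C2 is a doubly bonded ring carbon with the methyl group on it.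

In both reactions, C9-C7 forms and C9-C2 breaks. In the ring, C2-C3 rises to a double bond and C1-C5 rises to a double bond, while C7-C1 drops to a single bond and C5-C3 drops to a single bond.

The changed group stands on C1 on each side. C1 is doubly bonded to C7 on the left-hand side and to C5 on the right-hand side, so the group sits on an atom whose ring bonds change. Neither C9-C7 nor C9-C2 has C1 as one of its atoms. C1 is next to C7, the atom that holds C9 on the right-hand side, and C7 stands between C1 and C2.

A difference of 1.0 kcal/mol or less is too close to call; above that, the lower reaction energy is the more negative or less positive one; the four numbers rest on the structures optimised in the gas phase; both reaction energies are defined alike: the difference between the reactant and the product, each at its lowest located minimum, with the left-hand side subtracted; the level B3LYP-D3(BJ)/def2-SVP and electronic energy are common to the four reaction energies.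

In the gas phase the 3,5-difluorophenyl member shows a reaction energy of -6.8 kcal/mol, the 2-chlorophenyl member one of -6.2 kcal/mol; the two differ by 0.6 kcal/mol: too close to call.

The 3,5-difluorophenyl member has a reaction energy of -7.2 kcal/mol in a conductor-like polarizable continuum model of acetonitrile, the 2-chlorophenyl member one of -5.8 kcal/mol; the difference comes to 1.4 kcal/mol, and the lower value belongs to the 3,5-difluorophenyl member.

On paper, the 2-chlorophenyl member's reaction forwards and the 3,5-difluorophenyl member's backwards add up to an exchange, whose energy is the 2-chlorophenyl member's reaction energy less the 3,5-difluorophenyl member's.

As the medium changes, the 3,5-difluorophenyl member's reaction energy shifts by -0.4 kcal/mol, the 2-chlorophenyl member's by +0.4 kcal/mol: the difference goes from +0.6 kcal/mol to +1.4 kcal/mol, a change of 0.8 kcal/mol.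

From 121 reactions of this class 126 pairs were formed and counted: signs aside, the median is 0.3 kcal/mol for a reaction energy's shift and 0.2 kcal/mol for a difference's change, and 0.6 kcal/mol bounds the change in eight pairs out of ten; for the 60 pairs that can be ranked in the gas phase, the ranking in the conductor-like model of acetonitrile is the same in 53, reversed in none and too close to call in 7; this pair is one of the pairs counted for the class.

If a further pair from the class is to be judged, take the difference as it stands in the gas phase and use that value in the conductor-like model of acetonitrile: eight pairs out of ten stay within 0.6 kcal/mol; of the 60 ranked pairs the ranking survives in 53; a difference changes by 0.2 kcal/mol in the median, a reaction energy on its own shifts by 0.3 kcal/mol: more, though not twice as much; whether the continuum model is right in itself, these counts do not say.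

For this pair the rule is off by 0.8 kcal/mol, a miss outside the 0.6 kcal/mol that covers eight pairs in ten; the call is too close in the gas phase; in the conductor-like model of acetonitrile the lower reaction energy belongs to the 3,5-difluorophenyl member.

How often such an estimate holds was counted on some computed cases of the class; for further cases it may hold less often.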